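Bonds first, and I want the step in front of me. `[Rh+2:4]<-1<-2<-3<-4(<-[cH]5[cH]4[cH]3[cH-]1[cH]25)([O:6]C(=[O:5])C(C)(C)C)<-[n:1]1c2cc(C3CC3)ccn2c(=O)cc1-c1[cH:3]cccc1>>[Rh+2:4]<-1<-2<-3<-45(<-[n:1]6c(cc(=O)n7ccc(cc76)C6CC6)-c6cccc[c:3]65)(<-[cH-]5[cH]1[cH]4[cH]3[cH]25)<-[O:6]=C([OH:5])C(C)(C)C` By the drawing, Rh4-C3 and H3-O5 form, and C3-H3 breaks. I trace H3: it leaves C3 on the phenyl ring and lands on O5 of the pivalate. The step is a carbon-hydrogen cleavage at rhodium in which a bound carboxylate takes the hydrogen. Now I take stock of the metal. At the start Rh4 carries cyclopentadienyl and pivalate. The pivalate holds on through O6, and O5 hangs free. N1 also holds Rh4. N1 sits in a fused bicyclic ring system with a ring carbonyl and a cyclopropyl group. The carbon next to N1 carries the phenyl ring, and C3 is the ortho carbon of that ring. The new bond therefore builds a metallacycle through Rh4, N1 and C3. At the end, O5 carries the former H3, and the resulting acid stays on the metal through O6. Behind both energies and geometries stands OrbMol v2 (a neural network potential).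

The drawing leaves questions open. Does C3 already reach the metal at the start? How far has the hydrogen travelled at the transition state? What line does it follow between C3 and O5? Does O6 keep its hold on Rh4? Does N1 keep its hold too? What shape does the new ring take?

I begin with the carbon. At the start C3 touches Rh4, a contact that is not drawn. Rh4-C3 runs from 2.49 Å through 2.20 Å at the saddle to 2.02 Å. Now the hydrogen. At the start C3-H3 is 1.09 Å, at the saddle point 1.28 Å. H3-O5 is 1.39 Å at the saddle and 0.98 Å at the end. The angle C3-H3-O5 measures 165° in the transition structure. I turn to the atoms that stay on the metal. At the saddle point Rh4-O6 reads 2.07 Å; it is 2.03 Å at the start and 2.15 Å at the end. At the start Rh4-N1 is 2.09 Å, at the saddle point 2.10 Å, at the end 2.08 Å. Last come the angles at rhodium. The angle N1-Rh4-C3 is 78° at the transition state and 79° at the end. The angle O6-Rh4-C3 is 101° in the transition structure.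

Before the energies, I fix the frame. This is one step of the cycle, from a complex treated as formed. The whole is a singly charged cation, computed without a counterion. OrbMol v2 imitates ωB97M-V/def2-TZVPD; a small network taught at that level on similar steps corrected the electronic energies. I am ready for the numbers. Numbers mean gas-phase electronic energy, measured from the starting form. I read a saddle point 4.9 kcal/mol above the start. The path was followed from one initial conformer. The barrier counts from the form with one free carboxylate arm, not from the chelate. The end lies 15.2 kcal/mol below the start. I add a last note to my page. Electronic energies include no zero-point energy, and a hydrogen moves in this step.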